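`C[N:9]=[N+:3]=[N-:6].C/[CH:1]=[CH:8]\[N+](=O)[O-]>>C[N:9]1[N:3]=[N:6][C@@H:1](C)[C@H:8]1[N+](=O)[O-]`

`C[N:9]=[N+:3]=[N-:6].CCC(=O)/[CH:8]=[CH:1]\C>>CCC(=O)[C@H:8]1[N:9](C)[N:3]=[N:6][C@H:1]1C`

As drawn, from left to right, either reaction is a 1,3-dipolar cycloaddition of an azide to an alkene.

The single change between the two drawings: the nitro member has a nitro group on C8, bound through its nitrogen, and the propanoyl member has a propanoyl group on C8, bound through its carbonyl carbon. Everything else is shared. The azide in both is methyl azide, a chain of three nitrogens: N9 carries the methyl group, N3 is the middle atom with the formal plus charge, and N6 is the end atom with the formal minus charge. The alkene in both has its double bond between C8 and C1, with a methyl group on C1 and the changed group on C8, the two drawn cis. Two bonds form, N9-C8 and N6-C1. No bond breaks as drawn: C8-C1 drops to a single bond, and N9-N3 drops to a single bond. The changed group sits directly on a reacting atom, C8, which gains a bond to N9. Each product is a five-membered ring of N9, N3, N6, C1 and C8, with N3 and N6 doubly bonded. N9 and C1 each carry a methyl group there, and C8 carries the nitro group in the nitro member's product and the propanoyl group in the propanoyl member's product.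

One set of geometries, from the gas phase, serves both media; the numbers compared are electronic energies at B3LYP-D3(BJ)/def2-SVP; both members' barriers are counted from the separated molecules; two barriers that lie 1.0 kcal/mol or less apart count as too close to call.

In the gas phase, the nitro member has a barrier of 11.6 kcal/mol and the propanoyl member one of 13.9 kcal/mol; the gap is 2.3 kcal/mol, and the lower barrier is the nitro member's.

The nitro member's barrier stands at 14.5 kcal/mol and the propanoyl member's at 15.6 kcal/mol in a conductor-like polarizable continuum model of acetonitrile; between the two lies a gap of 1.1 kcal/mol, the nitro member being the lower.

Going from the gas phase to the conductor-like model of acetonitrile, the barrier of the nitro member moves by +2.9 kcal/mol, that of the propanoyl member by +1.7 kcal/mol; with its sign, as the propanoyl member's barrier less the nitro member's, the gap reads +2.3 kcal/mol and then +1.1 kcal/mol: a move of 1.2 kcal/mol.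

Over 490 counted pairs, made of 505 reactions of this class, the same change of medium moves a barrier by 1.4 kcal/mol in the median and a pair's gap by 0.5 kcal/mol, sizes without sign; eight of ten gaps move by 1.1 kcal/mol or less; the order that is called in the gas phase, in 278 pairs, stands in the conductor-like model of acetonitrile in 228, is turned round in none and is too close to call in 50; the count takes in this pair too.

If a further pair of this class is in question, the gap in the conductor-like model of acetonitrile is estimated as the gap in the gas phase, plus or minus 1.1 kcal/mol in eight cases of ten; the barriers themselves move at least twice as far: 1.4 kcal/mol in the median against 0.5 kcal/mol; none of these numbers says how accurate the continuum model is.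

The gap of this pair moves by 1.2 kcal/mol, which lies beyond the 1.1 kcal/mol that covers eight cases of ten; and the order stands: the lower barrier is the nitro member's in the gas phase and in the conductor-like model of acetonitrile.

How often such an estimate holds was counted on some computed cases of the class; for further cases it may hold less often.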